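What can one tetraamino diene do with its own carbon skeleton when no second molecule is at hand? Look at the reactant with me, class: `[CH2:5]=[C:7](N)[C:9]([NH2:6])=[C:8](N)N`. You see a methylene carbon C5 doubly bonded to C7, C7 singly bonded to C9, and C9 doubly bonded to C8. C7 and C9 each bear one amino group, and C8 bears two.

Two rearrangements of this skeleton are told today. Channel 2 is written `N[C:7](=[CH2:5])[C:9](N)=[C:8](N)N>>N[C:7]1=[C:9](N)[C:8](N)(N)[CH2:5]1`. Read the drawing: C8-C5 forms, and a ring of four carbons stands in the product. C9-C8 drops to a single bond, C9-C7 rises to a double bond, and C7-C5 drops to a single bond. The reacting atoms at the saddle point form a ring of four atoms.

Channel 1 is written `C=[C:7](N)[C:9](=[C:8](N)N)[NH2:6]>>C=[C:7](N)[C:8](N)(N)[C-:9]=[NH2+:6]`. What changes there? C8-C7 forms and C9-C7 breaks, so the vinyl carbon C7 sits on C9 in the reactant and on C8 in the product. C9-C8 drops to a single bond, and C9-N6 rises to a double bond. The product is drawn with a formal negative charge on C9 and a formal positive charge on N6. At the saddle point C7, C8 and C9 form a ring of three atoms, and C9-N6 lies outside it.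

That leaves you with questions. How far has each new bond changed at its saddle point? Where does the charge sit there? How high is each barrier?

One definition comes in here: by bond order is meant the Wiberg bond order in the IAO basis, by charge the IAO charge, at B3LYP-D3(BJ)/def2-SVP on the data set's geometries. Take channel 2 and its ring-closing bond: C8-C5 has made 48% of its change in bond order at the transition state of channel 2. The two carbons that meet are C8 with a charge of 0.23 e and C5 with a charge of -0.42 e.

Now channel 1, with its two bonds at C7: C8-C7 has made 54% of its change in bond order at the transition state of channel 1, and C9-C7 has made 59% of its change in bond order. The three ring atoms there are C9 with a charge of -0.21 e, C7 with a charge of 0.11 e and C8 with a charge of 0.25 e. On the position of both saddle points: the transition state is central in both channels.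

Now you need energies, and a convention for them: unless something else is named, an energy here is an electronic energy at B3LYP-D3/TZVP in the gas phase, and a barrier is counted from the reactant as the data set optimised it on its own. The energies are the RGD1 data set's own, at B3LYP-D3/TZVP; the set assigned each saddle point to its reaction with a trained classifier and reports no path followed from any of them at a DFT level; bond orders and charges are ours, at B3LYP-D3(BJ)/def2-SVP on the data set's geometries.

What does each product side come to? In the calculation, the reaction energy in electronic energy at B3LYP-D3/TZVP in the gas phase (between the molecules of the two sides, each as the data set optimised it on its own) on channel 1, 42.4 kcal/mol, is higher than that on channel 2, 22.4 kcal/mol.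

And the barriers? Computed for the two channels, from channel 1 to channel 2 the barrier in electronic energy at B3LYP-D3/TZVP in the gas phase (above the reactant as the data set optimised it on its own) goes down by 25.1 kcal/mol, from 68.4 kcal/mol to 43.3 kcal/mol.

No winner is named among these channels: the data set holds further channels from this reactant that are not told here.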